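In `COCC[C@@:8]1([O:2]C)[N:9]=[N:4]1>>COCC[C:8][O:2]C.[N:9]#[N:4]` two bonds have to be broken, C8-N9 and C8-N4, and nothing has to be made between atoms that were unconnected. As drawn, from left to right, this step is a loss of dinitrogen from a diazirine to a carbene. The reactant `COCC[C:8]1([O:2]C)[N:9]=[N:4]1` carries a three-membered ring of C8, N9 and N4, in which N9 and N4 are joined by a double bond and each of them is joined to C8 by a single bond. C8 is the one ring carbon and has four neighbours: N9, N4, the methoxy oxygen O2 and a methylene group of the side chain. That chain runs through two methylene groups to a further oxygen, which carries a methyl group; this ether oxygen is unlabelled and stands away from the bonds that change. O2 also carries a methyl group. C8 bears no hydrogen, and neither nitrogen bears one. The two bonds to be broken are the two links between C8 and the nitrogen pair, and with both of them gone the ring is open and the pair departs as a unit. Two molecules stand on the right of the arrow, each drawn without formal charge. N9 and N4 are now dinitrogen, `N#N`, joined to each other by a triple bond and to nothing else. The other product, `C[O:2][C:8]CCOC`, is a carbene with C8 at its centre, and C8 now bears two neighbours: O2 and the methylene group of the chain. The link C8-O2 is drawn single on both sides of the arrow. Both barriers are electronic energies in the gas phase, counted from the reactant at its lowest located minimum, on geometries from B3LYP-D3(BJ)/def2-SVP. From B3LYP-D3(BJ)/def2-SVP to ωB97M-V/def2-TZVP this step's barrier goes from 29.6 kcal/mol to 30.2 kcal/mol: by +0.6 kcal/mol. That move has a median of +1.3 kcal/mol in its class (56 steps computed alike) and runs from -0.2 kcal/mol to +2.7 kcal/mol in eight of ten: this step lies inside that span. In eight of ten or more of these steps the class's median, added to the barrier at B3LYP-D3(BJ)/def2-SVP, gave the barrier at ωB97M-V/def2-TZVP to within 1.5 kcal/mol: on a next step of the class computed alike allow for that much. For this step too the sum came within the allowance: 30.9 kcal/mol, 0.7 kcal/mol from its barrier at ωB97M-V/def2-TZVP; taken as it is, the barrier at B3LYP-D3(BJ)/def2-SVP misses that at ωB97M-V/def2-TZVP by 0.6 kcal/mol; this step is itself among the 56 steps counted.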